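The question: when `[CH2-]/[N+](C)=C/C` adds across `C#CCc1ccoc1`, what bonds does each orientation make, what barrier does each have, and what sets the two transition states apart?

In `C/[N+:4]([CH2-:6])=[CH:8]\C`, N4 carries a methyl group and is joined to both reacting carbons. C6 is a bare methylene end with the formal negative charge, while C8 carries a methyl group and a hydrogen and stands double-bonded to N4. In `c1cc(C[C:2]#[CH:5])co1`, the triple bond C2-C5 has a terminal carbon C5 with its hydrogen, and C2 carries the methylene group that leads to the furan ring. Each molecule thus has one substituted and one unsubstituted reacting carbon, so two pairings exist.

The substituted carbon at substituted carbon path is `C/[N+:4]([CH2-:6])=[CH:8]\C.c1cc(C[C:2]#[CH:5])co1>>C[N:4]1[CH2:6][CH:5]=[C:2](Cc2ccoc2)[C@H:8]1C`: C8-C2 forms and C6-C5 forms. The substituted carbon at unsubstituted carbon path is `C/[N+:4]([CH2-:6])=[CH:8]\C.c1cc(C[C:2]#[CH:5])co1>>C[N:4]1[CH2:6][C:2](Cc2ccoc2)=[CH:5][C@H:8]1C`: C8-C5 forms and C6-C2 forms. Either way a ring of five atoms closes, made of N4, C6, C8, C2 and C5. C8-N4 drops to a single bond, and C2-C5 goes from a triple to a double bond. The products differ in one place: the furan-bearing methylene group stands on the ring carbon bonded to C8 on one path and on the ring carbon bonded to C6 on the other.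

Three things remain open. What do the forming bonds look like at each saddle point? What barrier does each path have? Where do the two saddle points differ?

At each saddle point the reacting atoms form a ring of five atoms. Take the pairing of C8 with C2: C6-C5 at the transition state of the substituted carbon at substituted carbon path, 2.52 Å, is shorter than C8-C2, 2.61 Å. Now the pairing of C8 with C5: C8-C5 at the transition state of the substituted carbon at unsubstituted carbon path, 2.57 Å, and C6-C2, 2.55 Å, are about the same.

What energies belong to these two structures? The setting, unless another is named: electronic energy, ωB97M-V/def2-TZVP//B3LYP-D3(BJ)/def2-SVP, the gas phase, with a barrier measured from the separated molecules. For the two saddle points, the barrier in electronic energy above the separated molecules at ωB97M-V/def2-TZVP//B3LYP-D3(BJ)/def2-SVP in the gas phase on the substituted carbon at unsubstituted carbon path, -2.9 kcal/mol, and that on the substituted carbon at substituted carbon path, -2.6 kcal/mol, are about the same. How wide is the gap? The barrier in electronic energy above the separated molecules at ωB97M-V/def2-TZVP//B3LYP-D3(BJ)/def2-SVP in the gas phase of the substituted carbon at substituted carbon path and that of the substituted carbon at unsubstituted carbon path lie 0.3 kcal/mol apart, which counts as about the same. Can one path be named over the other? The substituted carbon at unsubstituted carbon path and the substituted carbon at substituted carbon path lie too close to name a winner.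

The products come next. Between the two ring isomers, the reaction energy in electronic energy between the separate, relaxed molecules of the two sides at ωB97M-V/def2-TZVP//B3LYP-D3(BJ)/def2-SVP in the gas phase on the substituted carbon at unsubstituted carbon path, -93.0 kcal/mol, and that on the substituted carbon at substituted carbon path, -93.5 kcal/mol, are about the same.

Where do the saddle points stand along their paths, and how do the new bonds compare in progress? The bond orders are of Wiberg's kind, in the IAO basis and the charges are IAO charges, at B3LYP-D3(BJ)/def2-SVP. As for position, the transition state is early in both paths. Within the pairing of C8 with C2, at the transition state of the substituted carbon at substituted carbon path, C6-C5 and C8-C2 are about equally far along. Within the pairing of C8 with C5, at the transition state of the substituted carbon at unsubstituted carbon path, C6-C2 and C8-C5 are about equally far along.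

What about the charges on the reacting carbons? For the two carbons of the ylide, the two paths are about the same in the charge on C8 and the charge on C6, all at the transition state. The alkyne carbons are where the comparison has content. One path has a charge of -0.26 e on C5 at the transition state of the substituted carbon at substituted carbon path and a charge of -0.07 e on C2. The other has a charge of -0.28 e on C5 at the transition state of the substituted carbon at unsubstituted carbon path and a charge of -0.06 e on C2.

Last comes the level on which the geometries were optimised, for the same two saddle points: the barrier in electronic energy above the separated molecules at B3LYP-D3(BJ)/def2-SVP in the gas phase on the substituted carbon at unsubstituted carbon path, -5.2 kcal/mol, and that on the substituted carbon at substituted carbon path, -5.1 kcal/mol, are about the same.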